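In the reactant `C[O:9][C@H:2](C)[C@@H:1](N)[CH2:5]N`, C2 bears a methoxy group through O9, a methyl group and one hydrogen, its neighbour C1 bears an amino group, one hydrogen and the methylene carbon C5, and C5 bears a second amino group; the product is `C[O:9][C@@H:1](N)[C@H:2](C)[CH2:5]N`. A class here gathers steps in which the same bonds change; in this step a carbon-carbon bond forms, a carbon-oxygen bond forms, a carbon-carbon bond breaks and a carbon-oxygen bond breaks; its fellow members are steps that start from one molecule, from two public data sets, recomputed here. For the class it counts which bonds change and which of them share an atom, nothing else in the molecule; no member has more than 10 non-hydrogen atoms. The reactant is an open chain with no formal charge, and C1 and C2 are drawn as stereocentres. The reacting atoms are C1, C2, C5 and O9, and O9 has a methyl carbon as its other neighbour. C5 and its amino group make up an aminomethyl group on C1. C2-O9 breaks and C1-O9 forms, so the methoxy group passes from C2 to C1. C1-C5 breaks and C2-C5 forms, so the aminomethyl group passes from C1 to C2. At the saddle point the reacting atoms form a ring of four atoms. New in the product is a C1 that bears the methoxy group and the amino group on one carbon, while C2 now bears the aminomethyl group beside its methyl group and has lost its oxygen. Gas phase, electronic energies, barriers from the minimum at the reactant end of the path; the geometries come from B3LYP-D3(BJ)/def2-SVP. The barrier of this step: 77.3 kcal/mol at B3LYP-D3(BJ)/def2-SVP; 85.7 kcal/mol at ωB97M-V/def2-TZVP; the move, +8.4 kcal/mol. The 95 steps of its class computed alike show +4.9 kcal/mol in the median for that change, eight of ten between +1.5 kcal/mol and +8.1 kcal/mol: this step lies over the upper end of that span. In eight of ten or more of these steps the class's median, added to the barrier at B3LYP-D3(BJ)/def2-SVP, gave the barrier at ωB97M-V/def2-TZVP to within 3.4 kcal/mol: on a next step of the class computed alike allow for that much. Taken as it is, this step's barrier at B3LYP-D3(BJ)/def2-SVP misses the one at ωB97M-V/def2-TZVP by 8.4 kcal/mol; adding the median gives 82.2 kcal/mol and leaves 3.5 kcal/mol: outside the allowance. This step belongs to the 95 steps counted.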